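`COC(=O)C[N+:4](=[CH2:9])[O-:2].COC[C:3]#[CH:6]>>COC[C:3]1=[CH:6][O:2][N:4](CC(=O)OC)[CH2:9]1`

`C1CC1[N+:4](=[CH2:9])[O-:2].COC[C:3]#[CH:6]>>COC[C:3]1=[CH:6][O:2][N:4](C2CC2)[CH2:9]1`

The two reactions drawn here belong to one class: read from left to right, each is a 1,3-dipolar cycloaddition of a nitrone to an alkyne.

Both reactions use the same alkyne, with its terminal carbon C6 and its internal carbon C3, which carries a methoxymethyl group, and both use a nitrone with the same reacting atoms: a methylene carbon C9 double-bonded to the cationic nitrogen N4, which also holds the anionic oxygen O2. In the (methoxycarbonyl)methyl member and in the cyclopropyl member alike, two new bonds form: C9-C3 joins the methylene end of the nitrone to the internal alkyne carbon, and O2-C6 joins the oxygen to the terminal one. C9-N4 drops to a single bond, and C3-C6, a triple bond in the alkyne, is a double bond in the product. No bond breaks as drawn. The one group that is changed is the substituent on N4: a methylene carrying a methyl ester in the (methoxycarbonyl)methyl member, a three-membered carbon ring in the cyclopropyl member. N4 takes part in neither new bond, and it is bonded directly to both C9 and O2, the nitrone atoms of those bonds. Each product is a neutral five-membered ring, running O2, N4, C9, C3, C6, with the changed group on N4 and the methoxymethyl group on C3.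

Which barrier is the lower is said only for gaps over 1.0 kcal/mol; both kinds of energy rest on the geometries computed at B3LYP-D3(BJ)/def2-SVP, and the harmonic frequencies are computed there too; the level B3LYP-D3(BJ)/def2-SVP and the gas phase hold for every barrier here; either member's barrier starts from the separated molecules; a free energy here means 298.15 K and an ideal gas at 1 atm for every molecule; from two separated molecules a barrier in free energy also counts the free motion that is lost when the two move as one at the saddle point, which the electronic energy leaves out.

The (methoxycarbonyl)methyl member comes to a barrier of 3.1 kcal/mol in electronic energy, the cyclopropyl member to one of 8.7 kcal/mol: the (methoxycarbonyl)methyl member has the lower one, by 5.6 kcal/mol.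

For the (methoxycarbonyl)methyl member the barrier in free energy is 18.6 kcal/mol, for the cyclopropyl member it is 21.9 kcal/mol: the (methoxycarbonyl)methyl member has the lower one, by 3.3 kcal/mol.

With the change of the kind of energy the (methoxycarbonyl)methyl member's barrier moves by +15.5 kcal/mol and the cyclopropyl member's by +13.2 kcal/mol; with its sign, as the cyclopropyl member's barrier less the (methoxycarbonyl)methyl member's, the gap reads +5.6 kcal/mol and then +3.3 kcal/mol: a move of 2.3 kcal/mol.

With 264 pairs of 272 reactions of this class counted, the same change of the kind of energy moves a barrier by 13.4 kcal/mol in the median and a pair's gap by 0.5 kcal/mol, sizes without sign; eight of ten gaps move by 0.9 kcal/mol or less; 181 of the pairs have a gap that is called in electronic energy: in free energy the order is kept in 162 of these, turned round in none and too close to call in 19; this pair is one of those counted.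

As for a further pair of this class, the gap in free energy is estimated as the gap in electronic energy, plus or minus 0.9 kcal/mol in eight cases of ten; against a gap's 0.5 kcal/mol, a barrier's own median move is 13.4 kcal/mol: twice as much or more; these numbers are on the change of the kind of energy alone, not on how true the harmonic treatment is.

Here the gap moves by 2.3 kcal/mol and so lies beyond the 0.9 kcal/mol that eight of ten keep; the order of the two holds, with the (methoxycarbonyl)methyl member the lower in electronic energy as in free energy.

How often such an estimate holds was counted on some computed cases of the class; for further cases it may hold less often.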